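`C/[N:1]=[CH:2]/[C:5](C(F)(F)F)=[N+:3]=[N-:9]`

The reactant is a short open chain. A methyl group sits on N1, and N1 is doubly bonded to C2, which carries one hydrogen. C2 is singly bonded to C5. C5 bears the trifluoromethyl group and is doubly bonded to N3, and N3 is doubly bonded to the terminal N9. As drawn, N3 carries the formal positive charge and N9 the formal negative charge, and the reactant has no ring.

The reaction as drawn is `C/[N:1]=[CH:2]/[C:5](C(F)(F)F)=[N+:3]=[N-:9]>>C[n:1]1[cH:2][c:5](C(F)(F)F)[n:3][n:9]1`. As drawn, from left to right, this step is a ring closure of an alpha-diazoimine to a 1,2,3-triazole.

The product has a five-membered ring made up of three nitrogens and two carbons, with the methyl group on one ring nitrogen and the trifluoromethyl group on a ring carbon. Reading the two sides against each other, the one new bond is N1-N9, which closes the ring. No bond breaks. By bond order is meant the Wiberg bond order in the IAO basis, by charge the IAO charge. Further bonds keep their atoms and change in computed order: C2-C5 goes up, N1-C2 and N3-N9 go down. In the product's Kekulé form, N3-N9 is still drawn double, while C5-N3 drops from double to single.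

Several things are open. How high is the barrier on the way from the chain to the ring? Where along the path does the transition state lie? How many stages does the path have? And where does the energy stand at the product end? To follow all this, energies are needed, and the level is B3LYP-D3(BJ)/def2-SVP in the gas phase and the energies are given in electronic energy, unless something else is named; a barrier is counted from the minimum at the reactant end of the path.

The pair to watch on the climb is N1 and N9, the two ends of the chain, which share no bond in the reactant. Between them lie C2, C5 and N3. At 25% of the stretch of the path in which the bonds change the electronic energy at B3LYP-D3(BJ)/def2-SVP in the gas phase is 6.2 kcal/mol above the minimum at the reactant end of the path, with N1-N9 at 2.37 Å (bond order 0.26).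

Where does the transition state lie on this stretch? The transition state comes at 29% of the stretch of the path in which the bonds change, and judged by how far the bond changes have come, the transition state is early.

How high is that saddle point? The climb comes out as a 6.3 kcal/mol barrier in electronic energy above the minimum at the reactant end of the path at B3LYP-D3(BJ)/def2-SVP in the gas phase, next to an 8.6 kcal/mol barrier in electronic energy above the minimum at the reactant end of the path at ωB97M-V/def2-TZVP//B3LYP-D3(BJ)/def2-SVP in the gas phase.

How many stages does the path have? The path has a single stage.

What remains is the ring closure. At what place on the stretch has the new bond between N1 and N9 come midway? N1-N9 is half changed at 63% of the stretch of the path in which the bonds change.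

The same two atoms are the ones to look at next, now on the far side of the saddle point. At 74% of the stretch of the path in which the bonds change the electronic energy at B3LYP-D3(BJ)/def2-SVP in the gas phase is 1.6 kcal/mol below the minimum at the reactant end of the path, with N1-N9 at 1.75 Å (bond order 0.81).

The point at 74% of that stretch is not the path's end: its energy stands 22.1 kcal/mol above the minimum at the product end of the path. The step comes with a -23.7 kcal/mol reaction energy in electronic energy between the minima at the two ends of the path at B3LYP-D3(BJ)/def2-SVP in the gas phase.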